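Student: Which bonds have to be made and broken in `CC[C:9]([C:5](C)=[CH2:4])=[N+:2]=[N-:8]>>CC[C:9]1=[C:5](C)[CH2:4][N:8]=[N:2]1`?

Tutor: C4-N8 is the one bond to be made, and the drawing breaks none outright; every other change between the two sides is a change of drawn bond order. The step drawn here, read from left to right, is a 1,5-electrocyclisation of a vinyldiazo compound to a 3H-pyrazole. On the left stands an open chain carrying a diazo group: C9 is double-bonded to N2, which bears the positive formal charge, and N2 is double-bonded to N8, which bears the negative one. C9 also carries an ethyl group and is singly bonded to C5, which carries a methyl group and is double-bonded to the methylene carbon C4. On the right stands a five-membered ring with no formal charges, closed by the new bond from the terminal nitrogen N8 to C4. C5-C9 rises to a double bond, C4-C5 drops to a single bond, and C9-N2 drops to a single bond.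

All energies are electronic energies in the gas phase; both levels are run on one set of geometries, from B3LYP-D3(BJ)/def2-SVP; each reaction energy is taken between the reactant and the product, each at its lowest located minimum. From M06-2X/def2-TZVP to ωB97M-V/def2-TZVP this step's reaction energy goes from -12.1 kcal/mol to -16.4 kcal/mol; the shift is -4.3 kcal/mol. Over 99 counted steps of this class, shifts run from -4.5 kcal/mol to -3.5 kcal/mol in eight cases of ten, with a median of -3.8 kcal/mol; this step, one of those counted, lies inside that span. For a further step of this class, its reaction energy at M06-2X/def2-TZVP less 3.8 kcal/mol stands for the one at ωB97M-V/def2-TZVP, with a margin of 0.7 kcal/mol, as far as that span reaches from the median; what the margin covers is the shift's spread among the counted steps, not the error of either level. This step by the rule: -12.1 kcal/mol less 3.8 kcal/mol comes to -15.9 kcal/mol; the calculation at ωB97M-V/def2-TZVP has -16.4 kcal/mol; the difference, 0.5 kcal/mol, is inside the margin; without the median shift the two values lie 4.3 kcal/mol apart.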